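`FC(F)[CH2:5]/[CH:6]=[CH:7]\[CH:11]=[CH:2]/[CH:10]=[CH2:3]>>FC(F)/[CH:5]=[CH:6]/[CH:7]=[CH:11]\[CH:2]=[CH:10]/[CH3:3]`

`C1CC([CH2:5]/[CH:6]=[CH:7]\[CH:11]=[CH:2]/[CH:10]=[CH2:3])C1>>C1CC(/[CH:5]=[CH:6]/[CH:7]=[CH:11]\[CH:2]=[CH:10]/[CH3:3])C1`

The two reactions shown share their class: either one, taken from left to right as drawn, is a [1,7]-sigmatropic hydrogen shift.

Both reactions are built on the same open chain of seven carbon atoms, running C5, C6, C7, C11, C2, C10, C3, and the same bonds differ between their two sides. On the left-hand side of each, C5 is a saturated carbon carrying H5, and the chain holds three double bonds, C6-C7, C11-C2 and C10-C3, with C3 as a methylene end. On the right-hand side, C3 is a methyl end carrying the former H5. H5-C3 forms and H5-C5 breaks. Each of C5-C6, C7-C11 and C2-C10 rises to a double bond; each of C6-C7, C11-C2 and C10-C3 drops to a single bond. The one group that is changed stands on C5. In the difluoromethyl member it is a carbon bearing two fluorine atoms and one hydrogen; in the cyclobutyl member it is a saturated ring joined through one of its carbons. That ring has four members. On both sides of either reaction the group is bonded directly to C5, an atom whose bonds change, at the opposite end of the chain from C3.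

Only the level changes; the reaction energies stay electronic and in the gas phase; both reaction energies are defined alike: the difference between the reactant and the product, each at its lowest located minimum, with the left-hand side subtracted; a difference of 1.0 kcal/mol or less is too close to call; above that, the lower reaction energy is the more negative or less positive one; at neither level is a structure relaxed again: reactants and products stand as optimised at B3LYP-D3(BJ)/def2-SVP.

At B3LYP/def2-SVP the reaction energy of the difluoromethyl member is -1.2 kcal/mol and that of the cyclobutyl member -4.7 kcal/mol; the difference comes to 3.5 kcal/mol, and the lower value belongs to the cyclobutyl member.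

At B3LYP-D3(BJ)/def2-SVP, -0.8 kcal/mol is computed as the reaction energy of the difluoromethyl member, -3.4 kcal/mol as that of the cyclobutyl member: a difference of 2.6 kcal/mol, and the cyclobutyl member lies lower.

Run the cyclobutyl member's reaction forwards and the difluoromethyl member's backwards, on paper: the energy of that exchange is the cyclobutyl member's reaction energy less the difluoromethyl member's.

The step from B3LYP/def2-SVP to B3LYP-D3(BJ)/def2-SVP changes the reaction energy of the difluoromethyl member by +0.4 kcal/mol and that of the cyclobutyl member by +1.3 kcal/mol; the difference between the two changes by 0.9 kcal/mol, from -3.5 kcal/mol to -2.6 kcal/mol.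

Within the class (164 counted pairs from 66 reactions), the median sizes are 1.1 kcal/mol for the shift of a reaction energy and 0.3 kcal/mol for the change of a difference; in eight pairs out of ten the change stays at 0.7 kcal/mol or less; a lower member is named at B3LYP/def2-SVP in 92 pairs; at B3LYP-D3(BJ)/def2-SVP that member stays lower in 82, gives way in none, and the call is too close in 10; this pair was itself counted.

On a further pair from this class, the difference at B3LYP/def2-SVP is kept as the estimate at B3LYP-D3(BJ)/def2-SVP, with 0.7 kcal/mol either way covering eight cases out of ten; the ranking is kept in 82 of 92 ranked pairs; the 0.3 kcal/mol of a difference compares with 1.1 kcal/mol for a reaction energy on its own: at least double; the accuracy of either level is not what these counts test.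

This pair's own difference changes by 0.9 kcal/mol between the two settings, outside the rule's 0.7 kcal/mol; the ranking is the same both times: the cyclobutyl member lies lower at B3LYP/def2-SVP and at B3LYP-D3(BJ)/def2-SVP.

How often such an estimate holds was counted on some computed cases of the class; for further cases it may hold less often.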